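What number should I quote as the barrier of this step?

Start with the groups at the reacting atoms in `C/[N+:8]([CH2-:3])=[CH:7]/[C:4](C)=O.C[C:1](C(F)(F)F)=[CH2:2]>>C[N:8]1[CH2:3][CH2:2][C@@:1](C)(C(F)(F)F)[C@@H:7]1[C:4](C)=O`. C7 carries an acetyl group and is double-bonded to N8, and N8 also carries a methyl group and the methylene end C3. The alkene carbon C1 carries a methyl group and a trifluoromethyl group, and C2 is its methylene end. The bonds that form are C7-C1 and C3-C2. The drawn product holds a five-membered ring with one nitrogen.

The step drawn here, read from left to right, is a 1,3-dipolar cycloaddition of an azomethine ylide to an alkene.

From these structures one would expect the acetyl group on C7 to make the dipole less reactive, which should raise the barrier. The forecaster reasoned that the trifluoromethyl group should make the double bond a good acceptor. The new quaternary carbon at C1 should raise the barrier further. The forecaster reasoned that trading two pi bonds for two sigma bonds should release a great deal of energy, while the lost conjugation of the dipole would trim that release.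

Your question has several correct answers for one saddle point, and each needs its kind of energy and its zero named, so let us take them in turn.

To begin, energies are given in electronic energy at ωB97M-V/def2-TZVP//B3LYP-D3(BJ)/def2-SVP in the gas phase and a barrier is counted from the separated molecules, unless something else is named. The calculation arrives at a 1.9 kcal/mol barrier at ωB97M-V/def2-TZVP//B3LYP-D3(BJ)/def2-SVP in the gas phase, in electronic energy, above the separated molecules. The blind forecast of 14.0 kcal/mol for the barrier in electronic energy above the separated molecules at ωB97M-V/def2-TZVP//B3LYP-D3(BJ)/def2-SVP in the gas phase lies 12.1 kcal/mol over the calculated value. The same saddle point also carries a 9.6 kcal/mol barrier at ωB97M-V/def2-TZVP//B3LYP-D3(BJ)/def2-SVP in the gas phase, in electronic energy, above the complex of the two partners.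

Now walk along the kinds of energy. The first entry on that walk is a 3.4 kcal/mol barrier at ωB97M-V/def2-TZVP//B3LYP-D3(BJ)/def2-SVP in the gas phase, in electronic energy with zero-point energy, above the separated molecules. Enthalpy then gives a 2.8 kcal/mol barrier at ωB97M-V/def2-TZVP//B3LYP-D3(BJ)/def2-SVP in the gas phase, in enthalpy, above the separated molecules.

The free energy of activation is the difference in Gibbs free energy between the saddle point and the starting molecules, and it is the quantity that enters a rate constant.

The harmonic treatment gives a 17.3 kcal/mol barrier at ωB97M-V/def2-TZVP//B3LYP-D3(BJ)/def2-SVP in the gas phase, in free energy (harmonic, 1 atm), above the separated molecules. The treatment of the low modes brings a 17.5 kcal/mol barrier at ωB97M-V/def2-TZVP//B3LYP-D3(BJ)/def2-SVP in the gas phase, in free energy (low modes after Grimme, 1 atm), above the separated molecules. The choice of standard state comes next, with a 15.4 kcal/mol barrier at ωB97M-V/def2-TZVP//B3LYP-D3(BJ)/def2-SVP in the gas phase, in free energy (harmonic, 1 M), above the separated molecules. Both choices applied at once give a 15.7 kcal/mol barrier at ωB97M-V/def2-TZVP//B3LYP-D3(BJ)/def2-SVP in the gas phase, in free energy (low modes after Grimme, 1 M), above the separated molecules.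

Finally, see where the step leads. The path ends with a -45.5 kcal/mol reaction energy at ωB97M-V/def2-TZVP//B3LYP-D3(BJ)/def2-SVP in the gas phase, in electronic energy, between the minima at the two ends of the path. The geometry method gives a -37.4 kcal/mol reaction energy at B3LYP-D3(BJ)/def2-SVP in the gas phase, in electronic energy, between the minima at the two ends of the path. The full separation of the molecules gives a -56.8 kcal/mol reaction energy at ωB97M-V/def2-TZVP//B3LYP-D3(BJ)/def2-SVP in the gas phase, in electronic energy, between the separate, relaxed molecules of the two sides. The blind forecast of -38.0 kcal/mol for the reaction energy in electronic energy between the separate, relaxed molecules of the two sides at ωB97M-V/def2-TZVP//B3LYP-D3(BJ)/def2-SVP in the gas phase lies 18.8 kcal/mol over the calculated value.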